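Which bonds have to be made and broken in this step: `N#[C:7][CH2:2][C:5](=O)[O:3]O>>O=[C:5]=[CH2:2].N#[C:7][O:3]O`?

The steps classed with this one are steps that start from one molecule, taken from two public data sets and computed anew; they share one pattern of bonds with it: a carbon-oxygen bond forms, a carbon-carbon bond breaks, a carbon-oxygen bond breaks and a carbon-carbon single bond becomes a double bond. The sorting looks at the changing bonds and at which of them share an atom, at nothing beyond in the molecule; the members hold up to 10 non-hydrogen atoms.

The bond to be made is O3-C7, the two to be broken are C2-C7 and C5-O3, and C2-C5 rises to a double bond. The reactant is a peroxy acid with a cyanomethyl group on its carbonyl carbon. C7 is the carbon of the cyano group, triply bonded to nitrogen, and it is attached to the methylene carbon C2. C2 carries two hydrogens and is joined on its other side to C5, the carbonyl carbon. C5 bears the carbonyl oxygen and the peroxy oxygen O3, and O3 in turn carries a hydroxyl group. In the drawing, C2 and C5 stand between C7 and O3, and these four are the reacting atoms. At the saddle point they form a ring of four atoms. Two molecules leave the step: ketene, with its new double bond C2-C5 beside the carbonyl oxygen on C5, and a cyano hydroperoxide, in which O3 now bears C7 and its hydroxyl group.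

Gas phase, electronic energies, barriers from the minimum at the reactant end of the path; the geometries come from B3LYP-D3(BJ)/def2-SVP. +0.9 kcal/mol: by so much this step's barrier moves from B3LYP-D3(BJ)/def2-SVP, 78.6 kcal/mol, to ωB97M-V/def2-TZVP, 79.5 kcal/mol. In its class, 343 steps computed alike, the same change comes to +3.6 kcal/mol in the median and to between +0.9 kcal/mol and +6.6 kcal/mol in eight of ten: this step lies at the lower edge of that span. An estimate for a next step of the class computed alike: its barrier at B3LYP-D3(BJ)/def2-SVP and the class's median on top, 3.0 kcal/mol either way, for the barrier at ωB97M-V/def2-TZVP; eight of ten or more of the counted steps bear that out. With nothing added this step's barriers at B3LYP-D3(BJ)/def2-SVP and at ωB97M-V/def2-TZVP lie 0.9 kcal/mol apart; once the median is added the distance is 2.7 kcal/mol (the sum: 82.2 kcal/mol): within the allowance; on this step the median added makes the miss larger, not smaller. This step is itself among the 343 steps counted.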